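Same in both reactions: a three-carbon chain with an azide on its methylene end, labelled alike in `Fc1cccc(/[CH:3]=[CH:9]\[CH2:6][N:4]=[N+:1]=[N-:2])c1` and `CC(C)(C)/[CH:3]=[CH:9]\[CH2:6][N:4]=[N+:1]=[N-:2]`. N4 sits on C6, C6 is joined to C9, and C9 is doubly bonded to C3. The azide nitrogens run N4, N1, N2, with N2 at the free end. Both reactions carry the azide over to the other end of the chain, drawn here for one member: `Fc1cccc(/[CH:3]=[CH:9]\[CH2:6][N:4]=[N+:1]=[N-:2])c1>>Fc1cccc([C@@H:3]([N:2]=[N+:1]=[N-:4])[CH:9]=[CH2:6])c1`. N2-C3 forms, N4-C6 breaks, C6-C9 rises to a double bond and C9-C3 drops to a single bond.

What differs is the group on C3: 3-fluorophenyl in one member, tert-butyl in the other. That group stands directly on an atom that gains a bond. C6, the atom that loses one, lies at the opposite end of the chain.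

Open questions, then. How high is the barrier in each member? What do the two transition states look like at N2-C3, the bond on the changed carbon, and then at N4-C6? Where does each step end?

The barrier comes up now. Energies are given in electronic energy at ωB97M-V/def2-TZVP//B3LYP-D3(BJ)/def2-SVP in the gas phase, unless something else is named, and a barrier is counted from the reactant at its lowest located minimum. For this pair, from the tert-butyl member to the 3-fluorophenyl member the barrier in electronic energy above the reactant at its lowest located minimum at ωB97M-V/def2-TZVP//B3LYP-D3(BJ)/def2-SVP in the gas phase goes up by 1.9 kcal/mol, from 26.4 kcal/mol to 28.3 kcal/mol.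

Next, the transition states, one member beside the other. Charges are IAO charges and bond orders are Wiberg bond orders in the IAO basis, at B3LYP-D3(BJ)/def2-SVP. Start at N2-C3 and set it against N4-C6: which of the two has moved on in each member? N4-C6 is further along than N2-C3 at the transition state of the tert-butyl member, and at the transition state of the 3-fluorophenyl member, N4-C6 is further along than N2-C3.

Where on the path does the saddle point stand? The transition state is central in both members.

The reacting atoms and the balance between the two bonds are next: the two members are about the same in the mean share of their change in bond order that the two forming and breaking bonds have made, the charge on N2, the charge on N4, the charge on C6, the charge on C3 and the synchronicity, all at the transition state.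

Where does each step end? The reaction energy in electronic energy between the reactant and the product, each at its lowest located minimum at ωB97M-V/def2-TZVP//B3LYP-D3(BJ)/def2-SVP in the gas phase for the tert-butyl member, -4.3 kcal/mol, is lower than that for the 3-fluorophenyl member, 0.2 kcal/mol.

Back to the two barriers for a last look: the barrier in electronic energy above the reactant at its lowest located minimum at B3LYP-D3(BJ)/def2-SVP in the gas phase for the 3-fluorophenyl member, 26.6 kcal/mol, is higher than that for the tert-butyl member, 24.3 kcal/mol.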